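How high is the barrier for this ring to lose sulfur dioxide, when one saddle point can be quoted as several different numbers?

Good question, and we can take it slowly, starting from the drawing of the step: `O=[S:1]1(=O)[CH2:3][C:5](Cl)=[C:4](C2CCC2)[CH2:2]1>>O=[S:1]=O.Cl[C:5](=[CH2:3])[C:4](C1CCC1)=[CH2:2]`. The ring has five atoms, and S1 carries two oxygens. Its methylene carbons C2 and C3 are each bonded to S1. The cyclobutyl group sits on C4, next to C2, and the chlorine sits on C5, next to C3. The bonds C3-S1 and C2-S1 break. C3-C5 rises to a double bond, C4-C2 rises to a double bond, and C5-C4 drops to a single bond.

As drawn, from left to right, this step is a cheletropic loss of sulfur dioxide from a 3-sulfolene to a diene.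

Before any number, here is what a forecaster would say from the structures alone. The forecaster reasoned that the groups on C4 and C5 would push the new diene out of a planar arrangement and cost it some stabilization. That should raise the barrier slightly, since the developing diene would be unable to planarize at the saddle point either. The forecaster expected the step to be uphill in electronic energy, and it reasoned that the driving force would be largely entropic. The twisted diene should also make the step more uphill than for the unsubstituted ring.

Now the numbers. Unless something else is named, an energy here is an electronic energy at ωB97M-V/def2-TZVP on geometries from B3LYP-D3(BJ)/def2-SVP in the gas phase, and a barrier is counted from the reactant at its lowest located minimum. For the saddle point itself, the calculation gives a barrier of 36.0 kcal/mol in electronic energy above the reactant at its lowest located minimum at ωB97M-V/def2-TZVP//B3LYP-D3(BJ)/def2-SVP in the gas phase. The blind forecast of 36.0 kcal/mol for the barrier in electronic energy above the reactant at its lowest located minimum at ωB97M-V/def2-TZVP//B3LYP-D3(BJ)/def2-SVP in the gas phase was exactly right, which counts as a hit.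

That is the bare electronic count, and the other kinds of energy come one by one. The first correction gives a barrier of 33.9 kcal/mol in electronic energy with zero-point energy above the reactant at its lowest located minimum at ωB97M-V/def2-TZVP//B3LYP-D3(BJ)/def2-SVP in the gas phase. The enthalpy of activation is the heat content of the saddle point minus that of the reactant, with vibrations, rotations and translations included. Here the climb stands at a barrier of 34.1 kcal/mol in enthalpy above the reactant at its lowest located minimum at ωB97M-V/def2-TZVP//B3LYP-D3(BJ)/def2-SVP in the gas phase. Next comes a barrier of 33.8 kcal/mol in free energy (harmonic, 1 atm) above the reactant at its lowest located minimum at ωB97M-V/def2-TZVP//B3LYP-D3(BJ)/def2-SVP in the gas phase. Changing how the low modes are handled gives a barrier of 33.7 kcal/mol in free energy (low modes after Grimme, 1 atm) above the reactant at its lowest located minimum at ωB97M-V/def2-TZVP//B3LYP-D3(BJ)/def2-SVP in the gas phase. The last switch is the standard state, which brings a barrier of 33.7 kcal/mol in free energy (low modes after Grimme, 1 M) above the reactant at its lowest located minimum at ωB97M-V/def2-TZVP//B3LYP-D3(BJ)/def2-SVP in the gas phase.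

The starting point is a choice as well, and every count up to now began at the lowest minimum of the reactant. The path itself opens from a minimum of its own, and from there one finds a barrier of 35.1 kcal/mol in electronic energy above the minimum at the reactant end of the path at ωB97M-V/def2-TZVP//B3LYP-D3(BJ)/def2-SVP in the gas phase.

Now to where the step leads. The step ends with a reaction energy of 13.5 kcal/mol in electronic energy between the minima at the two ends of the path at ωB97M-V/def2-TZVP//B3LYP-D3(BJ)/def2-SVP in the gas phase. The geometry method gives a reaction energy of 0.3 kcal/mol in electronic energy between the minima at the two ends of the path at B3LYP-D3(BJ)/def2-SVP in the gas phase. The products show a reaction energy of 18.4 kcal/mol in electronic energy between the separate, relaxed molecules of the two sides at ωB97M-V/def2-TZVP//B3LYP-D3(BJ)/def2-SVP in the gas phase. The blind forecast of 12.0 kcal/mol for the reaction energy in electronic energy between the separate, relaxed molecules of the two sides at ωB97M-V/def2-TZVP//B3LYP-D3(BJ)/def2-SVP in the gas phase was 6.4 kcal/mol too low.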